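`Cl[C:3]([CH:2]=[CH2:5])=[CH2:4].O=C1C=C(Br)C(=O)[CH:7]=[CH:9]1`

Chlorine on C3 of the diene in one reaction, fluorine on C3 in the other: that is the single change between the two structures, `[CH2:5]=[CH:2][C:3](=[CH2:4])Cl` and `C=CC(=C)F`. The partner in both reactions is the bromoquinone `O=C1[CH:9]=[CH:7]C(=O)C(Br)=C1`, and its reacting atoms are C7 and C9, the two ring carbons of the double bond that carries no bromine.

The structures show what has to happen. In a cycloaddition, C4-C7 and C5-C9 form, and a new six-membered ring closes. C2-C3 rises to a double bond, while C5-C2, C3-C4 and C9-C7 each drop to a single bond. The halogen stands on C3, an atom that forms no new bond to the quinone. C3 does lie inside the diene, directly next to C4, which gains one. C5 gains the other new bond at the opposite end of the diene, with C2 between it and C3.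

This placing leaves several questions open. What does exchanging chlorine for fluorine at C3 do to the barrier? Do the two new bonds stand at equal lengths at the saddle point of each member, and does the answer depend on the halogen? Where on the path does the saddle point lie, and where does the step end?

What follows is electronic energy at ωB97M-V/def2-TZVP on geometries from B3LYP-D3(BJ)/def2-SVP in the gas phase wherever nothing else is named, with each barrier counted from the separated molecules. Each member's transition state is the exo one; the endo paths are not compared here. In the calculation, from the chloro member to the fluoro member the barrier in electronic energy above the separated molecules at ωB97M-V/def2-TZVP//B3LYP-D3(BJ)/def2-SVP in the gas phase goes up by 1.1 kcal/mol, from 16.0 kcal/mol to 17.1 kcal/mol.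

The discussion turns now to the saddle points, each member in its turn. The bond orders are of Wiberg's kind, in the IAO basis, at B3LYP-D3(BJ)/def2-SVP. The halogen sits next to C4, and the distance at C4 is the one to read against the distance at C5. For the chlorine-bearing diene, the optimised structure settles this pair: C5-C9 at the transition state of the chloro member, 2.28 Å, is longer than C4-C7, 2.23 Å. Turning to the fluorine-bearing diene, C5-C9 at the transition state of the fluoro member, 2.26 Å, and C4-C7, 2.24 Å, are about the same, and C4-C7 and C5-C9 are about equally far along at the transition state of the fluoro member.

Set side by side, the two members are about the same in the C5-C9 distance, the C4-C7 distance, the share of its change in bond order that C5-C9 has made and the share of its change in bond order that C4-C7 has made, all at the transition state. How far along the path does each saddle point stand? Here the calculation is plain: the transition state is early in both members.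

The step ends in the six-membered ring, with the halogen still on C3 and C2-C3 now a double bond. For the two ends of the step, the reaction energy in electronic energy between the separate, relaxed molecules of the two sides at ωB97M-V/def2-TZVP//B3LYP-D3(BJ)/def2-SVP in the gas phase for the chloro member, -45.8 kcal/mol, and that for the fluoro member, -44.9 kcal/mol, are about the same.

Beside the opening pair of barriers stands a second pair: the barrier in electronic energy above the separated molecules at B3LYP-D3(BJ)/def2-SVP in the gas phase for the fluoro member, 10.7 kcal/mol, is higher than that for the chloro member, 9.6 kcal/mol.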